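I start at the reactant end, with every bond still as drawn. The molecule is `C[C:1](C)([OH:6])[CH2:3][C:7](N)=O`. C1 is a carbon with two methyl groups, the hydroxyl oxygen O6 and the methylene carbon C3. C3 is joined to C7, the carbonyl carbon of the amide group. I read the chain as O6, C1, C3, C7.

Now the product end. I see `C[C:1](C)=[CH2:3]` and `N[C:7](=O)[OH:6]`. I go through the bonds one at a time. C7-O6 forms. C3-C7 breaks. C1-O6 breaks. C1-C3 rises to a double bond. The hydroxyl group moves as a whole from C1 to C7, and its hydrogen stays on O6. The reacting atoms O6, C1, C3 and C7 form a ring of four atoms at the transition state.

That leaves me with questions. Do the bonds change in one go, or one after the other? Where on the path does the transition state lie? How high is the barrier?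

I fix my terms: by bond order is meant the Wiberg bond order in the IAO basis, by charge the IAO charge. I also fix the energies: what follows is electronic energy at B3LYP-D3(BJ)/def2-SVP in the gas phase wherever nothing else is named, with each barrier counted from the minimum at the reactant end of the path.

I walk along the path. At my opening stop I look at the distance from O6 to C7, then at the two bonds that have to go. There, 24% into the stretch of the path in which the bonds change, the electronic energy at B3LYP-D3(BJ)/def2-SVP in the gas phase stands at 41.3 kcal/mol above the minimum at the reactant end of the path; C7-O6 is 1.94 Å long (bond order 0.21), C3-C7 is 1.57 Å long (0.90), C1-O6 is 1.73 Å long (0.76).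

Next I want the top of the path. On its location, the transition state comes at 59% of the stretch of the path in which the bonds change. By a second yardstick, judged by how far the bond changes have come, the transition state is central. I ask how the ring looks at that place. Which of its bonds has come how far there? For one pair, C7-O6 is further along than C3-C7 at the transition state. For another pair, at the transition state, C1-O6 is further along than C3-C7.

Now I go past the top. The thing to watch is C3-C7, the link between the methylene carbon and the amide carbon. I also check what remains between C1 and O6. At this stop, 76% into the stretch of the path in which the bonds change, the electronic energy at B3LYP-D3(BJ)/def2-SVP in the gas phase stands at 62.2 kcal/mol above the minimum at the reactant end of the path; C7-O6 is 1.48 Å long (bond order 0.81), C3-C7 is 1.98 Å long (0.32), C1-O6 is 2.25 Å long (0.06).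

Time to settle the sequence. As for its shape, the path has a single stage. Within it, along the path C3-C7 lags behind C7-O6. Likewise, along the path C3-C7 lags behind C1-O6.

The height is still open. The path's own level gives a barrier in electronic energy above the minimum at the reactant end of the path at B3LYP-D3(BJ)/def2-SVP in the gas phase that comes to 70.3 kcal/mol. Beside it I set a barrier in electronic energy above the minimum at the reactant end of the path at ωB97M-V/def2-TZVP//B3LYP-D3(BJ)/def2-SVP in the gas phase that comes to 71.8 kcal/mol.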